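`F[C:4]([CH:9]=[CH2:6])=[CH2:2].Fc1cccc(C[CH:5]=[O:8])c1`

The ring to watch is the one the reacting atoms make at the saddle point: six atoms, C2, C4, C9, C6, C5 and O8, in this step: `F[C:4]([CH:9]=[CH2:6])=[CH2:2].Fc1cccc(C[CH:5]=[O:8])c1>>Fc1cccc(C[C@@H:5]2[CH2:6][CH:9]=[C:4](F)[CH2:2][O:8]2)c1`. As a synthetic chemist I read the drawing for what has to change. Two bonds form, C6-C5 and C2-O8, and they join the two ends of the four-carbon chain to the aldehyde group. C4-C2 drops to a single bond, C6-C9 drops to a single bond, and C5-O8 drops to a single bond. C9-C4 rises to a double bond. The fluorine stays on C4, the fluorophenylmethyl group stays on C5, and the product is a six-membered ring holding one oxygen. As drawn, from left to right, this step is a hetero-Diels-Alder reaction of a diene with a heterodienophile.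

The saddle point and the minima on both sides were optimised at B3LYP-D3(BJ)/def2-SVP. Two further levels, M06-2X/6-311+G(d,p) and M06-2X/def2-TZVP, are single points on those geometries. A paper usually prints a barrier with its level beside it, and that leaves plain questions. How far does the barrier shift from the geometry's own level to each of the others? How high does it stand at each? And what becomes of the reaction energy?

What follows is electronic energy at B3LYP-D3(BJ)/def2-SVP in the gas phase, with each barrier counted from the separated molecules, wherever nothing else is named. Take the shifts ahead of the barriers, one basis set after the other. From B3LYP-D3(BJ)/def2-SVP to M06-2X/6-311+G(d,p)//B3LYP-D3(BJ)/def2-SVP the barrier, counted from the separated molecules, rises by 6.0 kcal/mol; both barriers are in electronic energy in the gas phase. For the other basis set, from B3LYP-D3(BJ)/def2-SVP to M06-2X/def2-TZVP//B3LYP-D3(BJ)/def2-SVP the barrier, counted from the separated molecules, rises by 7.7 kcal/mol; both barriers are in electronic energy in the gas phase. Those are differences, and a chemist planning a reaction wants to see the barrier itself. How high is it, then, at each level? On the geometries optimised at B3LYP-D3(BJ)/def2-SVP, the saddle point's and those of the minima on both sides, the barrier in electronic energy above the separated molecules in the gas phase comes to 20.0 kcal/mol at B3LYP-D3(BJ)/def2-SVP, 26.0 kcal/mol at M06-2X/6-311+G(d,p) and 27.7 kcal/mol at M06-2X/def2-TZVP.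

Now the energy of the whole step, from the diene and the aldehyde to the closed ring. The calculation puts the step at a reaction energy of -27.0 kcal/mol between the separate, relaxed molecules of the two sides, in electronic energy at B3LYP-D3(BJ)/def2-SVP in the gas phase. The first single point has a reaction energy of -28.3 kcal/mol between the separate, relaxed molecules of the two sides, in electronic energy at M06-2X/6-311+G(d,p)//B3LYP-D3(BJ)/def2-SVP in the gas phase. The second single point has a reaction energy of -27.7 kcal/mol between the separate, relaxed molecules of the two sides, in electronic energy at M06-2X/def2-TZVP//B3LYP-D3(BJ)/def2-SVP in the gas phase.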